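Start from the drawings, ethyl member as written: `CC[N:7]=[N+:6]=[N-:8].N#C[C:1](C#N)=[CH2:9]>>CC[N:7]1[N:6]=[N:8][C:1](C#N)(C#N)[CH2:9]1`. The azide of the other member is `N#Cc1ccc([N:7]=[N+:6]=[N-:8])cc1`; the alkene `[CH2:9]=[C:1](C#N)C#N` is the same in both. C1 carries two cyano groups and C9 is a plain methylene end. The one thing that varies is the group on N7, and N7 is itself a reacting atom. In the ethyl member N7 is bonded to a methylene carbon; in the 4-cyanophenyl member it is bonded to a ring carbon, with the ring's cyano group para to that carbon. N7-C9 and N8-C1 form in the same step, C9-C1 and N6-N7 each drop to a single bond, and the ring of `CC[N:7]1[CH2:9][C:1](C#N)(C#N)[N:8]=[N:6]1` closes with five atoms: N7, N6, N8, C1, C9.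

The forecaster reasoned that the barrier would depend on how easily the azide could give up electron density at N7 and how well the group there could tolerate positive character. An ethyl group was thought to be a mild donor that would pull no density out of the azide. The 4-cyanophenyl group should drain density from the azide and leave N7 less nucleophilic. The forecaster expected the aryl group to lose part of its conjugation at the transition state as well. The forecaster concluded that the ethyl member would have the lower barrier and guessed a size for the gap.

The setting, unless another is named: electronic energy, ωB97M-V/def2-TZVP//B3LYP-D3(BJ)/def2-SVP, the gas phase, with a barrier measured from the separated molecules. The blind forecast that the ethyl member would have the lower barrier holds: the barrier in electronic energy above the separated molecules at ωB97M-V/def2-TZVP//B3LYP-D3(BJ)/def2-SVP in the gas phase for the ethyl member, 12.1 kcal/mol, is lower than that for the 4-cyanophenyl member, 17.3 kcal/mol. Going from ethyl to 4-cyanophenyl on N7, the barrier in electronic energy above the separated molecules at ωB97M-V/def2-TZVP//B3LYP-D3(BJ)/def2-SVP in the gas phase of the 4-cyanophenyl member lies 5.2 kcal/mol above that of the ethyl member. The blind forecast of 3.0 kcal/mol for the gap by which the ethyl member would lie below the other, both barriers taken in electronic energy above the separated molecules at ωB97M-V/def2-TZVP//B3LYP-D3(BJ)/def2-SVP in the gas phase, came out 2.2 kcal/mol too small.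

Now the transition states. The group sits on N7, and N7-C9 is the bond to look at, with N8-C1 beside it. The bond orders are of Wiberg's kind, in the IAO basis, at B3LYP-D3(BJ)/def2-SVP. How far have these bonds come in each member? The two members are about the same in the mean share of their change in bond order that the two forming bonds have made, the share of its change in bond order that N7-C9 has made and the share of its change in bond order that N8-C1 has made, all at the transition state. Within the ethyl member, N7-C9 is further along than N8-C1 at the transition state of the ethyl member. Then how evenly the two bonds change: the synchronicity at the transition state of the ethyl member, 0.64, is smaller than that at the transition state of the 4-cyanophenyl member, 0.73. On position along the path, the transition state is early in both members.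

Where the step ends: the reaction energy in electronic energy between the separate, relaxed molecules of the two sides at ωB97M-V/def2-TZVP//B3LYP-D3(BJ)/def2-SVP in the gas phase for the ethyl member, -22.7 kcal/mol, is lower than that for the 4-cyanophenyl member, -19.6 kcal/mol. One more pair of barriers, to set beside the first pair: the barrier in electronic energy above the separated molecules at B3LYP-D3(BJ)/def2-SVP in the gas phase for the ethyl member, 7.4 kcal/mol, is lower than that for the 4-cyanophenyl member, 12.3 kcal/mol.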